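`Cl[B-:6](Cl)([CH2:2][CH:7]=[CH2:8])[N+:9](C1CC1)=[CH2:1]`

The ring of six atoms in which the bonds change runs through B6, C2, C7, C8, C1 and N9 and back to B6, in the step `Cl[B-:6](Cl)([CH2:2][CH:7]=[CH2:8])[N+:9](C1CC1)=[CH2:1]>>Cl[B:6](Cl)[N:9](C1CC1)[CH2:1][CH2:8][CH:7]=[CH2:2]`. As drawn, from left to right, this step is a transfer of the allyl group from boron to the imine carbon within the adduct of an allylborane with an imine, over a ring of six, giving an aminoborane.

In the reactant, B6 bears two chlorine atoms and the allyl carbon C2. It is also bonded to N9, which carries a cyclopropyl group and a double bond to the methylene carbon C1. B6 is drawn with a negative formal charge and N9 with a positive one, and the product shows neither charge. Across the ring, C8-C1 forms and C2-B6 breaks. C7-C2 rises to a double bond. C8-C7 drops to a single bond, and N9-C1 drops to a single bond. In the calculation, the saddle point has these six atoms in a boat.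

How high does this saddle point stand? From which zero is that height taken, and how does the figure move when the level changes on the same geometries? Where does the step end in energy?

The same saddle point stands behind every barrier that comes next. For the count, the level is ωB97M-V/def2-TZVP//B3LYP-D3(BJ)/def2-SVP in the gas phase, the energies are given in electronic energy and a barrier is counted from the reactant at its lowest located minimum, unless something else is named. On that convention, the calculation arrives at a barrier that comes to 17.5 kcal/mol above the reactant at its lowest located minimum, in electronic energy at ωB97M-V/def2-TZVP//B3LYP-D3(BJ)/def2-SVP in the gas phase.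

The starting point is the next thing to examine. The minimum at the reactant end of the path is a starting point of its own. Counted from there, the saddle point has a barrier that comes to 17.0 kcal/mol above the minimum at the reactant end of the path, in electronic energy at ωB97M-V/def2-TZVP//B3LYP-D3(BJ)/def2-SVP in the gas phase.

Now the level of theory, with the geometries held fixed. On the geometries optimised at B3LYP-D3(BJ)/def2-SVP, the saddle point's and those of the minima on both sides, the barrier in electronic energy above the reactant at its lowest located minimum in the gas phase comes to 13.8 kcal/mol at B3LYP-D3(BJ)/def2-SVP, 15.4 kcal/mol at B3LYP-D3(BJ)/def2-TZVP, 16.4 kcal/mol at M06-2X/6-311+G(d,p) and 17.5 kcal/mol at ωB97M-V/def2-TZVP. Set beside the level of the geometry, going from B3LYP-D3(BJ)/def2-SVP to B3LYP-D3(BJ)/def2-TZVP//B3LYP-D3(BJ)/def2-SVP, in electronic energy in the gas phase, raises the barrier, counted from the reactant at its lowest located minimum, by 1.6 kcal/mol. On the same reference, going from B3LYP-D3(BJ)/def2-SVP to M06-2X/6-311+G(d,p)//B3LYP-D3(BJ)/def2-SVP, in electronic energy in the gas phase, raises the barrier, counted from the reactant at its lowest located minimum, by 2.6 kcal/mol.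

That leaves the far side of the saddle point, where the aminoborane lies. The step has a -23.7 kcal/mol reaction energy between the minima at the two ends of the path, in electronic energy at ωB97M-V/def2-TZVP//B3LYP-D3(BJ)/def2-SVP in the gas phase. It also has a -23.3 kcal/mol reaction energy between the minima at the two ends of the path, in electronic energy at B3LYP-D3(BJ)/def2-SVP in the gas phase.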